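`c1ccc(O[C@H:1]([CH2:9][CH:2]=[CH2:3])[CH:4]=[CH2:6])cc1>>c1ccc(O/[CH:1]=[CH:4]/[CH2:6][CH2:3][CH:2]=[CH2:9])cc1`

`Cc1ccc([C@@H:1]([CH2:9][CH:2]=[CH2:3])[CH:4]=[CH2:6])cc1>>Cc1ccc(/[CH:1]=[CH:4]/[CH2:6][CH2:3][CH:2]=[CH2:9])cc1`

The pair shown is made of two reactions of a single class: each time, from left to right as drawn, a Cope rearrangement.

One change separates the two structures: the phenoxy member has a phenoxy group on C1, joined through its oxygen, and the 4-methylphenyl member has a 4-methylphenyl group there, joined through a ring carbon. The bond changes are the same in both members, so one account will do. Left-hand side: a single open-chain molecule. C1 is a saturated carbon carrying one hydrogen, the varied group, C9 and C4. C9 is a methylene joined to C2, C2 is doubly bonded to C3, and C4 is doubly bonded to C6. Right-hand side: a single open-chain molecule again, running from the varied group through C1, C4, C6, C3 and C2 to C9. The new bond is C3-C6, and C9-C1 is gone. C2-C9 rises to a double bond, and so does C1-C4. C3-C2 drops to a single bond, and so does C4-C6. The varied group sits on C1 on both sides, directly on an atom whose bonds change. On the right-hand side C1 is one end of the C1-C4 double bond, and C9 is a terminal methylene at the other end of the chain.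

A difference of 1.0 kcal/mol or less is too close to call; above that, the lower reaction energy is the more negative or less positive one; the same structures, those optimised in the gas phase, are used in both media; either member's reaction energy is a difference between the reactant and the product, each at its lowest located minimum: right-hand side less left-hand side; the four reaction energies are electronic energies, computed at B3LYP-D3(BJ)/def2-SVP.

The reaction energies in the gas phase are -2.4 kcal/mol (the phenoxy member) and -5.8 kcal/mol (the 4-methylphenyl member); the two differ by 3.4 kcal/mol, with the 4-methylphenyl member the lower.

In a conductor-like polarizable continuum model of acetonitrile the reaction energy of the phenoxy member is -2.1 kcal/mol and that of the 4-methylphenyl member -5.7 kcal/mol: a difference of 3.6 kcal/mol, and the 4-methylphenyl member lies lower.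

Subtracting the phenoxy member's reaction energy from the 4-methylphenyl member's gives the energy of a formal exchange: the 4-methylphenyl member's reaction forwards, the phenoxy member's backwards.

From the gas phase to the conductor-like model of acetonitrile, +0.3 kcal/mol is the shift of the phenoxy member's reaction energy and +0.1 kcal/mol that of the 4-methylphenyl member's; the difference between the two changes by 0.2 kcal/mol, from -3.4 kcal/mol to -3.6 kcal/mol.

Within the class (234 counted pairs from 188 reactions), by size, reaction energies shift by 0.3 kcal/mol in the median and differences change by 0.3 kcal/mol; eight in ten differences change by no more than 0.7 kcal/mol; 166 pairs can be ranked in the gas phase, and in the conductor-like model of acetonitrile the ranking is unchanged in 156, reversed in none and lost, as too close, in 10; this pair is one of the pairs counted for the class.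

For a pair of the class that was not counted, estimate the difference in the conductor-like model of acetonitrile by the one in the gas phase; eight times out of ten the two lie within 0.7 kcal/mol; the lower member stays the lower in 156 of 166 pairs that can be ranked; single reaction energies are shifted no more than differences in this class: 0.3 kcal/mol against 0.3 kcal/mol in the median; whether the continuum model is right in itself, these counts do not say.

Carried over unchanged, this pair's difference would be off by 0.2 kcal/mol, within the 0.7 kcal/mol allowed; and the 4-methylphenyl member keeps the lower reaction energy from the gas phase to the conductor-like model of acetonitrile.

How often such an estimate holds was counted on some computed cases of the class; for further cases it may hold less often.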